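Let us put on the board what the forecaster could see: the two drawn molecules, the list of bonds that change, the level and the medium. It could see no energy, no distance and no bond order. The reaction is `C[C:4](=[CH2:8])/[CH:7]=[CH:5]/Cl.CNC(=O)[CH:2]=[CH2:6]>>CNC(=O)[C@H:2]1[CH2:8][C:4](C)=[CH:7][C@@H:5](Cl)[CH2:6]1`, and partner A is `[CH2:8]=[C:4](C)/[CH:7]=[CH:5]/Cl`, which bears C4, C5, C7 and C8, and partner B is `[CH2:6]=[CH:2]C(=O)NC`, which bears C2 and C6.

From the drawing alone we read the bookkeeping. C8 is the methylene end of partner A, C4 carries the methyl group, and C5 carries the chlorine. In partner B, C2 carries the amide group and C6 is the unsubstituted end. C8-C2 forms and C5-C6 forms, so a ring of six carbons closes in the product. C8-C4 drops to a single bond, C7-C5 drops to a single bond, C2-C6 drops to a single bond, and C4-C7 rises to a double bond.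

Now the forecaster's reasoning. The forecaster judged the amide group to be a moderate help on one side. It thought the chlorine would mildly deactivate the other side, and it thought the methyl group would give only weak support. From this it expected a barrier like that of an unactivated to mildly activated cycloaddition. On the geometry, the forecaster pictured electron density flowing from C8 toward C2 (probably a mistaken picture, since the amide makes C6 the electrophilic end of partner B), so it expected that contact to be the tighter of the two. The forecaster reasoned that the chlorine-bearing end would be the less nucleophilic one, so it expected the contact at C5 to stay long. The forecaster argued that both contacts would still be only partly developed, and it guessed an early transition state.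

Then we turn to the optimised saddle point, where the reacting atoms form a ring of six atoms, endo and with the amide carbonyl group s-cis to the C2-C6 double bond. We start at the methylene end and find C8-C2 measuring 2.34 Å at the transition state. The forecast of 2.22 Å for C8-C2 came out 0.12 Å too short, which counts as a hit. At the chlorine-bearing end the same structure has C5-C6 measuring 2.15 Å. On that contact, the forecast of 2.50 Å for C5-C6 came out 0.35 Å too long.

How far have the bonds come? A word on terms: by bond order is meant the Wiberg bond order in the IAO basis, by charge the IAO charge, at B3LYP-D3(BJ)/def2-SVP. On that scale C8-C2 has made 31% of its change in bond order at the transition state, and C5-C6 has made 40% of its change in bond order. The calculation also reports a synchronicity of 0.88 at the transition state. As for where the saddle point lies along the way, the blind forecast that the transition state would be early holds: this is an early transition state.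

We also ask which way charge moves between the two molecules. In the calculation, partner A has given up 0.06 e of charge at the transition state.

That leaves the height of the climb, and we need a convention for it: unless something else is named, an energy here is an electronic energy at PBE0-D3(BJ)/def2-SVP on geometries from B3LYP-D3(BJ)/def2-SVP in the gas phase, and a barrier is counted from the separated molecules. The choice of method matters for this quantity, and we write the whole set on the board: on the geometries optimised at B3LYP-D3(BJ)/def2-SVP, the saddle point's and those of the minima on both sides, the barrier in electronic energy above the separated molecules in the gas phase comes to 10.6 kcal/mol at B3LYP-D3(BJ)/def2-SVP, 15.5 kcal/mol at B3LYP-D3(BJ)/def2-TZVP, 15.1 kcal/mol at ωB97X-D/def2-SVP, 19.6 kcal/mol at ωB97X-D/def2-TZVP and 8.9 kcal/mol at PBE0-D3(BJ)/def2-SVP. Concerning the height, the blind forecast of 21.5 kcal/mol for the barrier in electronic energy above the separated molecules at PBE0-D3(BJ)/def2-SVP//B3LYP-D3(BJ)/def2-SVP in the gas phase came out 12.6 kcal/mol too high.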